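Bonds first, on this step: `COc1cc(OC)c([C:5](C)=[O:1])c2c1[C@H](O)[C@H](O)C(C)(C)O2.[IrH+:3]<-1<-2<-3<-4<-5(<-[cH]6[cH]1[cH]4[cH]2[cH-]36)[N:2](CC[NH2:6]5)S(=O)(=O)C>>COc1cc(OC)c([C@@H:5](C)[OH:1])c2c1[C@H](O)[C@H](O)C(C)(C)O2.[Ir+:3]1<-2<-3<-4<-5([N:2](CC[NH:6]1)S(C)(=O)=O)<-[cH]1[cH]5[cH]4[cH]2[cH-]31`. As the drawing has it, C5-H3 and O1-H6 form while Ir3-H3 and N6-H6 break. Both energies and geometries were obtained with OrbMol v2 (a neural network potential). In the starting complex Ir3 bears cyclopentadienyl and a mesylated ethylenediamine. Reading the drawing, Ir3 holds hydride H3, sulfonamide N2 and amine N6, H6 sits on N6, and C5 carries O1, a methyl group and an aromatic ring with methoxy groups. The charges drawn on the metal and on its ring cancel, and the complex is neutral. The two drawn molecules lie together as one complex at the start and at the end. The step is the reduction of a carbonyl group by an iridium hydride and the amine bound beside it. The aromatic ring on C5 faces the ring ligand of Ir3, and the opposite arrangement was not computed.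

The forecaster had the drawing, the kind of step, the method and a note on the starting form, but no number. The forecaster took iridium as electron-rich, fed by the anionic ring and the sulfonamide nitrogen N2, took the proton on N6 as acidified by coordination, and pictured an outer-sphere, concerted but asynchronous step with H3 reaching C5 ahead of H6 reaching O1. It placed a hydrogen bond from N6-H6 to O1 in the starting minimum, and losing that stabilisation lifted the barrier a little. The forecaster judged the ketone a poor acceptor, with the ortho oxygen groups crowding C5 and donating into the ring, though it reasoned that the carbonyl's twist out of the ring plane partly cancelled that donation. Some attraction between the two ring faces was set against bulk near C5, and the forecaster settled on a middling barrier. On the product side, it weighed the lost carbonyl and iridium-hydrogen bond against an alcohol and an amido metal steadied by nitrogen donation, with the alcohol still hydrogen-bonded to N6, and it called the step slightly uphill. From that, the forecaster expected a central to slightly late saddle, with the forming bond to H3 still well stretched.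

OrbMol v2 approximates ωB97M-V/def2-TZVPD; a small network trained at that level on similar steps corrected its electronic energies. Zero-point energy is left out of the electronic energies, and a hydrogen moves in this step. Barriers count from the starting minimum, as gas-phase electronic energy. The path crosses a saddle point 29.0 kcal/mol above the start. Only one starting arrangement and conformer of the partners was followed. For the barrier the guess was 13.0 kcal/mol, 16.0 kcal/mol too low. Counted from the start, the final form is 10.3 kcal/mol higher, which leaves a return barrier of 18.7 kcal/mol. The guess for end minus start, 2.0 kcal/mol, ended up 8.3 kcal/mol too low.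

Now the geometry. The hydride still bridges metal and carbon at the saddle point, nearer to carbon, while the proton is on the move. C5-H3 goes from 1.26 Å at the saddle to 1.09 Å in the product form. The forecast of 1.50 Å for C5-H3 at the saddle came out 0.24 Å too long. In the reactant form Ir3-H3 is 1.58 Å, at the transition state 1.79 Å. For Ir3-H3 at the transition state the guess stood at 1.72 Å, 0.07 Å too short. N6-H6 runs from 1.02 Å in the reactant form to 1.26 Å in the transition structure. No length is given for O1-H6 at the saddle point, where the method is less sure. O1-H6 is 0.96 Å in the product form. Then the heavy atoms. O1-C5 is 1.22 Å in the reactant form, 1.33 Å at the transition state and 1.43 Å in the product form. Ir3-N6 moves from 2.13 Å in the reactant form to 2.08 Å in the transition structure and to 1.91 Å in the product form. Ir3-N2 is 2.11 Å in the reactant form, 2.07 Å at the saddle and 2.04 Å in the product form. The angle Ir3-H3-C5 measures 157° at the saddle, and the angle N6-H6-O1 measures 166° at the transition state.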